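Student: How far along its path does the saddle point of this step lie, and where does it stand among steps of its kind?

Tutor: Let us begin at the reactant end of the path, where every bond is still as drawn, and write the whole reaction with its labels: `CO[C@H:8]1[C:9](=O)[CH:7]=[C:1]1[N+](=O)[O-]>>CO/[CH:8]=[C:1](/[N+](=O)[O-])[CH:7]=[C:9]=O`. As drawn, from left to right, this step is an electrocyclic ring opening of a cyclobutenone to a vinylketene.

Read the left-hand structure atom by atom. It is a four-membered ring of four carbons, and going round it you meet C8, C9, C7 and C1, with C1 joined back to C8. C9 is the ketone carbon and carries a double bond to its oxygen. C7 bears one hydrogen, and the ring's double bond joins it to C1. C1 carries the nitro group, drawn with its formal charges: plus on nitrogen, minus on one oxygen. C8 is the one saturated carbon of the ring. It bears a methoxy group and one hydrogen, and it is drawn as a stereocentre. So the two groups stand on neighbouring ring carbons, C8 and C1, and the methoxy-bearing carbon is also the neighbour of the ketone carbon.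

Now read the right-hand structure, starting from the methoxy group. The chain runs from C8 through C1 and C7 to C9, and it ends in the oxygen on C9. There is no ring any more. C8 keeps its methoxy group and its hydrogen, but it is no longer a stereocentre, because it now carries a double bond to C1. C1 keeps the nitro group, and C7 keeps its hydrogen. C9 has a double bond on each side, one to C7 and one to oxygen, and that is the ketene end of the product.

Set the two structures side by side and count what has changed. One bond breaks and none forms, and three others change their order. C9-C8 breaks, which opens the ring. C9-C7 rises to a double bond. C1-C8 rises to a double bond. C7-C1 drops to a single bond. All four of these bonds lie among the four ring carbons, and the methoxy group, the nitro group and the ketone oxygen stay on the atoms that carried them.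

So one question remains for the path: at its highest point, how far has C9-C8 come?

A bond's progress is the share made of its change in Wiberg bond order from end to end of the path; the energies, electronic, in the gas phase, at B3LYP-D3(BJ)/def2-SVP, count from the minimum at the reactant end of the path. 26.2 kcal/mol is the barrier, -14.3 kcal/mol the reaction energy. The saddle point in numbers: C9-C8 2.07 Å (bond order 0.43). 52%: so far the breaking bond has come at the saddle point; over 632 steps of the class, computed alike, the median is 59%, and the middle eight tenths run from 56% to 63%: this step lies under the lower end of that span. Cut in two at their median reaction energy, -1.5 kcal/mol, these steps part so: the half with the lower reaction energies has its saddle points at a median of 58%, the other half at 60%: in this class the bonds have come less far at the saddle points of the steps with the lower reaction energies; this step is of the half with the lower reaction energies. Three classes computed alike, in the order of their median reaction energies, each with that median and with the median of how far the bonds have come at its saddle points: a Curtius rearrangement, 165 steps: -47.7 kcal/mol, 35%; a 1,3-dipolar cycloaddition of an azimine to an alkene, 45 steps: -26.9 kcal/mol, 39%; this step's class, 632 steps: -1.5 kcal/mol, 59%. On a next step of this step's class allow for 4 points to either side of the class's median: eight of ten or more of its steps lie within that; less far the lower that next step's reaction energy. At the more reliable ωB97M-V/def2-TZVP the median reaction energy for the Curtius rearrangement would be about -56 kcal/mol in place of -47.7 kcal/mol.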